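As drawn, `[C@H]1(Cc2ccc(cc2)Nc2scc(-c3c([c:4]c(oc3O)OC[CH:9]=[CH2:7])=O)n2)COC(=O)N1>>O=c1[c:4]2c(OC[C@@H:9]2[CH2:7])oc(c1-c1csc(Nc2ccc(cc2)C[C@H]2COC(N2)=O)n1)O`, the open valence sits on C4, a ring carbon. Its two ring neighbours are the carbonyl carbon and the carbon bearing the allyloxy group. That ring is six-membered, contains one oxygen atom, and also carries a hydroxyl group and a thiazole ring as substituents. Within the allyloxy group, the ether oxygen is bonded to a methylene group, the methylene group to C9, and C9 by a double bond to the terminal carbon C7. As drawn, the step is a closure of a five-membered ring by an aryl radical at an allyl group. Comparing the two sides, C9-C4 forms and C7-C9 drops to a single bond. In the product, C7 is a methylene carbon on C9 and bears the open valence. The new ring contains the ether oxygen and its methylene group. What remains open is the geometry of the transition state: how far apart are C9 and C4 there, and how much has the alkene bond changed in length? The computation returns C9-C4 at 2.34 Å in the transition state and C9-C4 measuring 1.52 Å at the path's end. The alkene bond has C7-C9 measuring 1.32 Å at the reactant end, C7-C9 measuring 1.34 Å at the transition state and C7-C9 measuring 1.49 Å at the path's product end. How high does the barrier lie, and what reaction energy goes with the step? For the energies, gas-phase free energy (Grimme's treatment of low modes, at 298 K and 1 atm) is meant, measured from the starting minimum. Behind both energies and geometries stands OrbMol v2, which is a neural network potential. The closure has a barrier of 2.8 kcal/mol. It comes with a -33.6 kcal/mol reaction energy, from the first minimum to the last. One initial conformer stands behind the barrier. The potential approximates ωB97M-V/def2-TZVPD.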